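How close can someone get to the barrier and the transition state of this step from the drawing alone?

Begin with what the forecaster could see and what it could not. The forecaster could see the structures and the bonds that change. It could see no number of the calculation.

The step as drawn is this: `CS[C@@H]1[C@@H](C)[C@H:7]2[N:1]=[N:5][C@@H:8]1[CH:2]=[N:6]2>>CS[C@@H]1[C@@H](C)[CH:7]=[N:6][CH:2]=[CH:8]1.[N:5]#[N:1]`. Read the left side slowly. C7 and C8 are bridgehead carbons, and three bridges of two atoms each join them. One bridge is the azo unit, with N1 on C7 and N5 on C8, and those two nitrogens are double bonded to each other. The second is the imine unit, with N6 on C7 and C2 on C8. The third is a saturated two-carbon bridge: its carbon next to C8 carries the methylthio group, and its carbon next to C7 carries the methyl group. Two bonds break, C8-N5 and N1-C7, so the azo bridge leaves as dinitrogen and N5-N1 rises to a triple bond. C8-C2 rises to a double bond, C7-N6 rises to a double bond, and N6-C2 drops to a single bond. What stays behind is a ring that holds C7, N6, C2 and C8 along with the two saturated carbons.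

The step drawn here, read from left to right, is a retro-Diels-Alder loss of dinitrogen from the bicyclic adduct of an azine and an alkene.

Here is how the forecaster reasoned. The forecaster reasoned that the driving force should be enormous because the leaving fragment would be dinitrogen with its triple bond. It expected the remaining ring to gain conjugation as well. The forecaster concluded that a step with such a driving force should have an early transition state. It pictured the two carbon-nitrogen bonds stretched past their equilibrium length by a modest amount. The forecaster reasoned that conjugation and polarisation developing across the imine should make C8-N5 the shorter of the pair. N1-C7 was expected to be the longer one. The forecaster judged that the barrier should have a value usual for cages that lose dinitrogen.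

Now to the calculation, one question at a time. Does a saddle point lie between the two sides? The optimised structure between them has a single imaginary frequency of 495i cm-1, and the path has a single stage.

Next come the two breaking bonds, one at a time. The geometry starts from C8-N5 measuring 1.52 Å at the reactant end of the path, and next comes C8-N5 measuring 1.87 Å at the transition state. The forecast of 2.05 Å for C8-N5 came out 0.18 Å too long.

Now the other breaking bond. Its partner opens with N1-C7 measuring 1.51 Å at the reactant end of the path and continues to N1-C7 measuring 1.76 Å at the transition state. The forecast of 2.12 Å for N1-C7 came out 0.36 Å too long. The guess that C8-N5 would be the shorter of the pair does not hold: it is the longer one at the transition state.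

How much of each bond remains at that point? For this we need a scale. By bond order is meant the Wiberg bond order in the IAO basis, by charge the IAO charge, at B3LYP-D3(BJ)/def2-SVP. The calculation assigns a bond order of 0.55 for C8-N5 at the transition state and a bond order of 0.61 for N1-C7. Among the other bonds on the path, the saddle point carries a bond order of 2.33 for N5-N1, a bond order of 1.25 for C8-C2 and a bond order of 1.25 for C7-N6. The imine bond stands at a bond order of 1.58 for N6-C2.

What about the charges on the four atoms of the breaking bonds? On one bridgehead, the path opens with a charge of -0.09 e on C8 at the reactant end of the path and continues with a charge of -0.12 e on C8 at the transition state. The other bridgehead has a charge of 0.04 e on C7 at the reactant end of the path and then a charge of 0.05 e on C7 at the transition state. Among the azo nitrogens, the path opens with a charge of -0.10 e on N5 at the reactant end of the path and continues with a charge of -0.06 e on N5 at the transition state. Its neighbour has a charge of -0.11 e on N1 at the reactant end of the path and then a charge of -0.07 e on N1 at the transition state.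

The motion across the saddle point can be divided up too: C8-N5 makes up 54% of the stretching of the two breaking bonds in the imaginary mode, and N1-C7 makes up 46% of the stretching of the two breaking bonds in the imaginary mode. The pair of breaking bonds shows a synchronicity of 0.91 at the transition state.

How far have those two bonds come? C8-N5 has made 40% of its change in bond order at the transition state, and N1-C7 has made 34% of its change in bond order. On average the two breaking bonds stand at 37% of their change in bond order. The blind forecast that the transition state would be early holds: the saddle point is early.

The last question is the energy. For the energies, the level is ωB97M-V/def2-TZVP//B3LYP-D3(BJ)/def2-SVP in the gas phase, the energies are given in electronic energy and a barrier is counted from the reactant at its lowest located minimum, unless something else is named. The step as a whole comes with a reaction energy of -33.2 kcal/mol between the separate, relaxed molecules of the two sides, in electronic energy at ωB97M-V/def2-TZVP//B3LYP-D3(BJ)/def2-SVP in the gas phase. The climb to the saddle point remains. In the calculation, with the saddle point and the minima on both sides kept as optimised at B3LYP-D3(BJ)/def2-SVP, the barrier in electronic energy above the reactant at its lowest located minimum in the gas phase comes to 6.6 kcal/mol at B3LYP-D3(BJ)/def2-SVP, 10.2 kcal/mol at PBE0-D3(BJ)/def2-SVP, 10.3 kcal/mol at ωB97X-D/6-311+G(d,p), 10.4 kcal/mol at ωB97X-D/def2-TZVP and 10.4 kcal/mol at ωB97M-V/def2-TZVP. The blind forecast of 28.0 kcal/mol for the barrier in electronic energy above the reactant at its lowest located minimum at ωB97M-V/def2-TZVP//B3LYP-D3(BJ)/def2-SVP in the gas phase came out 17.6 kcal/mol too high.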